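How high is the barrier when `[CH2:7]=[CH:2]C` passes two hydrogens to `[H]/N=C(C)/[C:8](C)=[N:4]/[H]`, and what do other levels of theory give for it?

Start with the bonds that have to change. C8-H2 forms and N4-H7 forms, while C2-H2 breaks and C7-H7 breaks. So H2 travels from C2 to C8, and H7 travels from C7 to N4. C8-N4 drops to a single bond, and the link between C2 and C7, drawn double in `C=CC`, is drawn triple in `C#CC`. The other carbon-nitrogen double bond of the partner stays as drawn, and the product on that side is `[H]/N=C(\C)C(C)N`.

At the saddle point the reacting atoms C2, H2, C8, N4, H7 and C7 form a ring of six atoms. That saddle point and the minima on both sides of it were optimised at B3LYP-D3(BJ)/def2-SVP. Every other level here is a single point on those structures.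

Two questions are now open. How high does the barrier stand at each level? And how far does each of the other levels differ from the level of the optimisation?

For the numbers, one convention: barriers are counted from the separated molecules; unless something else is named they are given in electronic energy, in the gas phase, at B3LYP-D3(BJ)/def2-SVP. Begin at the level that located the saddle point, which gives a barrier in electronic energy above the separated molecules at B3LYP-D3(BJ)/def2-SVP in the gas phase that comes to 52.1 kcal/mol. Now keep the structures and take the other levels one at a time. The first single point yields a barrier in electronic energy above the separated molecules at B3LYP/def2-SVP//B3LYP-D3(BJ)/def2-SVP in the gas phase that comes to 58.3 kcal/mol. The second yields a barrier in electronic energy above the separated molecules at M06-2X/def2-TZVP//B3LYP-D3(BJ)/def2-SVP in the gas phase that comes to 58.2 kcal/mol. The third yields a barrier in electronic energy above the separated molecules at ωB97M-V/def2-TZVP//B3LYP-D3(BJ)/def2-SVP in the gas phase that comes to 59.8 kcal/mol.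

Now the products: what does the step as a whole come to? The level of the optimisation gives a reaction energy of 25.0 kcal/mol in electronic energy between the separate, relaxed molecules of the two sides at B3LYP-D3(BJ)/def2-SVP in the gas phase. The first single point yields a reaction energy of 25.3 kcal/mol in electronic energy between the separate, relaxed molecules of the two sides at B3LYP/def2-SVP//B3LYP-D3(BJ)/def2-SVP in the gas phase. The second yields a reaction energy of 19.3 kcal/mol in electronic energy between the separate, relaxed molecules of the two sides at M06-2X/def2-TZVP//B3LYP-D3(BJ)/def2-SVP in the gas phase. The third yields a reaction energy of 21.2 kcal/mol in electronic energy between the separate, relaxed molecules of the two sides at ωB97M-V/def2-TZVP//B3LYP-D3(BJ)/def2-SVP in the gas phase.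

That leaves your question about the levels, so return to the barrier and set each single point against the level of the optimisation, in the same order. Take the first: in electronic energy in the gas phase, the change from B3LYP-D3(BJ)/def2-SVP to B3LYP/def2-SVP//B3LYP-D3(BJ)/def2-SVP raises the barrier, counted from the separated molecules, by 6.2 kcal/mol. For the second, in electronic energy in the gas phase, the change from B3LYP-D3(BJ)/def2-SVP to M06-2X/def2-TZVP//B3LYP-D3(BJ)/def2-SVP raises the barrier, counted from the separated molecules, by 6.1 kcal/mol. And for the third, in electronic energy in the gas phase, the change from B3LYP-D3(BJ)/def2-SVP to ωB97M-V/def2-TZVP//B3LYP-D3(BJ)/def2-SVP raises the barrier, counted from the separated molecules, by 7.7 kcal/mol.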